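The forecaster could see only the structures and the bonds that change; every number of the calculation lay out of its sight. The reaction as drawn is `COc1cc(/C=C/C2=CC(C)(C)[N@@+:7]([CH2:5][CH:8]=[CH2:2])([O-:6])C(C)(C)C2)cc(OC)c1>>COc1cc(cc(OC)c1)/C=C/C1=CC(C)(C)[N:7](C(C)(C1)C)[O:6][CH2:2][CH:8]=[CH2:5]`. The reaction is a [2,3]-sigmatropic shift of an N-allyl amine oxide. In the reactant, N7 bears a positive formal charge and carries O6, which bears a negative one, along with C5 of the allyl group and two ring carbons with two methyl groups each. In the product, O6 is bonded to C2 of the allyl group, and N7 is neutral. C2-O6 forms and C5-N7 breaks, while C2-C8 becomes single and C8-C5 rises to a double bond.

The forecaster reasoned that a charge-separated unit would be neutralised and that a strong carbon-oxygen bond would replace a weak one. It reasoned that a heavily substituted nitrogen would lose C5-N7 with ease. An unsubstituted methylene end at C2 should offer an open approach, and O6 should be a strong nucleophile. These points should all pull the barrier down. For the transition state the forecaster expected C5-N7 to be strongly stretched, since this weak bond should go readily. It pictured an early and loose transition state with C2-O6 long and forming slightly behind breaking.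

The neural network potential OrbMol v2 supplied both energies and geometries. For all that comes next, barriers count from the starting minimum, as gas-phase electronic energy, unless said otherwise. The computation gives a 19.3 kcal/mol barrier. The blind forecast of 14.0 kcal/mol for the barrier proved 5.3 kcal/mol too low. For the step as a whole there is a reaction energy that comes to -16.2 kcal/mol from the first minimum to the last. The path started from one initial conformer.

How far have the bonds changed at the transition state? Here Wiberg bond orders stem from GFN2-xTB. The optimised structure shows a C2-O6 bond order of 0.38 in the transition state and a C5-N7 bond order of 0.37. Within the allyl group, the same structure has a C8-C5 bond order of 1.45 and a C2-C8 bond order of 1.48.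

The geometry comes next, with the breaking bond. The reactant has C5-N7 of length 1.52 Å at the start of the path, and the saddle point has C5-N7 measuring 2.04 Å at the saddle. The forecast of 2.00 Å for C5-N7 proved 0.04 Å too short. For the bond that forms, the saddle point shows C2-O6 at 2.03 Å in the transition structure, and the product shows C2-O6 of length 1.43 Å at the path's product end. The blind guess of 2.15 Å for C2-O6 at the transition state was 0.12 Å too long. The potential imitates ωB97M-V/def2-TZVPD. To match DFT on like steps, the energy of the saddle point was lowered by three tenths of a kcal/mol.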